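The question is how high the barrier of the step below is, and how its number moves with the kind of energy quoted. In `CC(C)O[C:1](=[O:2])[CH2:5][Si:6](C)(C)C`, C1 carries the isopropoxy oxygen and a double bond to O2, and its neighbour C5 carries the trimethylsilyl group through Si6. The whole step as drawn is `CC(C)O[C:1](=[O:2])[CH2:5][Si:6](C)(C)C>>CC(C)O[C:1]([O:2][Si:6](C)(C)C)=[CH2:5]`.

As drawn, from left to right, this step is a 1,3-shift of a silyl group from carbon to oxygen.

The Si6-O2 bond forms and the Si6-C5 bond breaks, while C5-C1 rises to a double bond and C1-O2 drops to a single bond. The forecaster pictured a cyclic transition state holding Si6, C5, C1 and O2. It reasoned that the geometry around silicon would be the main cost of the climb. The forecaster reasoned that trading a silicon-carbon bond for a stronger silicon-oxygen bond would drive the step. It thought that giving up the carbonyl double bond for a weaker carbon-carbon double bond would pay back part of that gain. The forecaster concluded that the step should release energy on balance.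

The level is ωB97M-V/def2-TZVP//B3LYP-D3(BJ)/def2-SVP in the gas phase and the energies are given in electronic energy, unless something else is named; a barrier is counted from the reactant at its lowest located minimum. The calculation gives a 36.3 kcal/mol barrier in electronic energy above the reactant at its lowest located minimum at ωB97M-V/def2-TZVP//B3LYP-D3(BJ)/def2-SVP in the gas phase. The blind forecast of 38.0 kcal/mol for the barrier in electronic energy above the reactant at its lowest located minimum at ωB97M-V/def2-TZVP//B3LYP-D3(BJ)/def2-SVP in the gas phase came out 1.7 kcal/mol too high, which counts as a hit.

The kinds of energy now follow one another, starting from that bare electronic value. Zero-point energy brings a 35.2 kcal/mol barrier in electronic energy with zero-point energy above the reactant at its lowest located minimum at ωB97M-V/def2-TZVP//B3LYP-D3(BJ)/def2-SVP in the gas phase. Going from electronic energy to electronic energy with zero-point energy at B3LYP-D3(BJ)/def2-SVP in the gas phase lowers the barrier, counted from the reactant at its lowest located minimum, by 1.1 kcal/mol. The next kind is enthalpy, with a 34.8 kcal/mol barrier in enthalpy above the reactant at its lowest located minimum at ωB97M-V/def2-TZVP//B3LYP-D3(BJ)/def2-SVP in the gas phase. Going from electronic energy to enthalpy at B3LYP-D3(BJ)/def2-SVP in the gas phase lowers the barrier, counted from the reactant at its lowest located minimum, by 1.5 kcal/mol. Free energy comes to a 35.9 kcal/mol barrier in free energy (harmonic, 1 atm) above the reactant at its lowest located minimum at ωB97M-V/def2-TZVP//B3LYP-D3(BJ)/def2-SVP in the gas phase. Going from electronic energy to free energy (harmonic, 1 atm) at B3LYP-D3(BJ)/def2-SVP in the gas phase moves the barrier, counted from the reactant at its lowest located minimum, by 0.4 kcal/mol, which counts as about the same.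

The treatment of low modes after Grimme gives each vibration an entropy between that of a harmonic oscillator and that of a free rotor, closer to the rotor the softer the vibration, while zero-point energy and enthalpy stay harmonic. With this treatment the calculation arrives at a 35.8 kcal/mol barrier in free energy (low modes after Grimme, 1 atm) above the reactant at its lowest located minimum at ωB97M-V/def2-TZVP//B3LYP-D3(BJ)/def2-SVP in the gas phase. Going from electronic energy to free energy (low modes after Grimme, 1 atm) at B3LYP-D3(BJ)/def2-SVP in the gas phase moves the barrier, counted from the reactant at its lowest located minimum, by 0.5 kcal/mol, which counts as about the same.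

The standard state is the last thing to vary. The harmonic treatment then comes to a 35.9 kcal/mol barrier in free energy (harmonic, 1 M) above the reactant at its lowest located minimum at ωB97M-V/def2-TZVP//B3LYP-D3(BJ)/def2-SVP in the gas phase. The treatment after Grimme comes to a 35.8 kcal/mol barrier in free energy (low modes after Grimme, 1 M) above the reactant at its lowest located minimum at ωB97M-V/def2-TZVP//B3LYP-D3(BJ)/def2-SVP in the gas phase.

What remains is where the step leads. The path closes with a 6.1 kcal/mol reaction energy in electronic energy between the minima at the two ends of the path at ωB97M-V/def2-TZVP//B3LYP-D3(BJ)/def2-SVP in the gas phase. The calculation also finds an 8.4 kcal/mol reaction energy in electronic energy between the minima at the two ends of the path at B3LYP-D3(BJ)/def2-SVP in the gas phase. The two sides show a 4.1 kcal/mol reaction energy in electronic energy between the separate, relaxed molecules of the two sides at ωB97M-V/def2-TZVP//B3LYP-D3(BJ)/def2-SVP in the gas phase. The blind forecast of -8.0 kcal/mol for the reaction energy in electronic energy between the separate, relaxed molecules of the two sides at ωB97M-V/def2-TZVP//B3LYP-D3(BJ)/def2-SVP in the gas phase came out 12.1 kcal/mol too low.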